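Which bonds have to be made and broken in `COC(=O)C1CC[C:3](=[O+:2][O-:8])CC1>>COC(=O)C1CC[C:3]2(CC1)[O:2][O:8]2`: does C3-O8 form, and what becomes of C3-O2?

As drawn, from left to right, this step is a closure of a carbonyl oxide to a dioxirane.

Yes, C3-O8 forms: it is the one new bond, and it joins the two ends of the chain C3, O2, O8. C3-O2 drops to a single bond, drawn double on the left and single on the right. In the drawing, no bond breaks outright, and no atom leaves or arrives.

Now the molecules themselves. The reactant is a six-membered carbon ring carrying a methyl ester group on one carbon. Three bonds round the ring from that carbon stands C3, the carbon of the carbonyl oxide, and it carries no hydrogen. O2 bears a formal plus charge, and O8, the terminal atom, bears a formal minus charge.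

The product is a spiro compound: the six-membered carbon ring and a three-membered ring of one carbon and two oxygen atoms share a single carbon. The shared atom is C3, now bound to O2 and to O8 by single bonds. Each side of the step is one molecule, and the two hold the same atoms. The product is drawn neutral at every atom, with the plus on O2 and the minus on O8 gone.

Both reaction energies are taken between the reactant and the product, each at its lowest located minimum, the reactant side's energy being taken off the product side's; throughout this class one molecule becomes another; the level is B3LYP-D3(BJ)/def2-SVP in the gas phase, for geometries and harmonic frequencies too; the free energies refer to 298.15 K and to ideal gases at 1 atm each; by the entropy term is meant minus the temperature times the step's change of entropy: plus where entropy falls, minus where it rises. This step's reaction energy is -21.1 kcal/mol in electronic energy and -19.5 kcal/mol in free energy: a correction of +1.6 kcal/mol. The number of molecules stays the same, so translation and nearly all rotation carry over: the entropy term alone comes to +1.1 kcal/mol; what is left of the correction, +0.5 kcal/mol, is zero-point energy and thermal enthalpy. For the 17,607 computed steps of whatever class in which one molecule becomes another, the largest with 26 non-hydrogen atoms, the median correction is +0.1 kcal/mol, four in five from -1.6 kcal/mol to +3.1 kcal/mol; for a step whose class is not counted, that gives the rule by the count of molecules: the electronic reaction energy as it stands, margin 3.0 kcal/mol. Among 32 counted steps of this class the median correction is +1.1 kcal/mol; +0.3 kcal/mol to +1.6 kcal/mol holds four in five; this step lies at the upper end of that range. For a further step of the class: add 1.1 kcal/mol to its electronic reaction energy to obtain the one in free energy; margin 0.8 kcal/mol (that range's widest reach from the median: at least four in five of the counted corrections are inside that margin); a margin here is on the correction alone, not on the reaction energy's own accuracy; 0.8 kcal/mol on a median correction of 1.1 kcal/mol: more than half: what the class adds for a further step is the direction of the correction more than a number. This step by the count of molecules: -21.1 kcal/mol unchanged, against -19.5 kcal/mol from the calculation, a gap of 1.6 kcal/mol, inside the count's margin of 3.0 kcal/mol. With the class known, -21.1 kcal/mol plus 1.1 kcal/mol comes to -20.0 kcal/mol, which leaves 0.5 kcal/mol to the computed -19.5 kcal/mol, inside the class's margin of 0.8 kcal/mol; the nearer estimate is the class's.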